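The question is which bonds change in `C1CC1[N+:2](=[CH2:9])[O-:5].COC[CH:8]=[S:1]>>COC[C@H:8]1[O:5][N:2](C2CC2)[CH2:9][S:1]1`, how far each has come at the transition state, and how high the barrier is.

On the left, a cyclopropyl ring sits on N2, and N2 is joined by a double bond to the methylene end C9, which carries two hydrogens, and by a single bond to O5. N2 bears the formal positive charge and O5 the formal negative one. In the second reactant, a methoxymethyl group sits on C8, the thiocarbonyl carbon, which also carries one hydrogen and is double-bonded to S1. The step drawn here, read from left to right, is a 1,3-dipolar cycloaddition of a nitrone to a thiocarbonyl group. Here partner A is `[CH2:9]=[N+:2]([O-:5])C1CC1`, which bears N2, O5 and C9, and partner B is `COC[CH:8]=[S:1]`, which bears S1 and C8.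

Two bonds form, C9-S1 and O5-C8, and the product is a five-membered ring of C8, O5, N2, C9 and S1. Each new bond joins an atom of partner A to an atom of partner B. C9-N2 drops to a single bond, and S1-C8 drops to a single bond. The cyclopropyl ring stays on N2, and the methoxymethyl group stays on C8, now the ring carbon between O5 and S1. What remains open is how the new bonds stand at the transition state, which partner gives up charge, what bending each partner costs, and where the energy lies.

How long are the two new bonds at the transition state? The optimised structure has lengths of 2.63 Å for C9-S1 and 2.03 Å for O5-C8 at the transition state. The product has a C9-S1 distance of 1.87 Å at the product end of the path and an O5-C8 distance of 1.44 Å. By bond order is meant the Wiberg bond order in the IAO basis, by charge the IAO charge, at B3LYP-D3(BJ)/def2-SVP. How far has each new bond come? In the calculation, C9-S1 has made 23% of its change in bond order at the transition state, and O5-C8 has made 32% of its change in bond order. And the bonds already present in the partners? The calculation finds a C9-N2 bond order of 1.50, an S1-C8 bond order of 1.52 and an N2-O5 bond order of 1.18. Where between reactant and product does this point lie? The two forming bonds have made 27% of their change in bond order on average, and this is an early transition state.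

Which partner gives up electrons? Partner A has given up 0.14 e of charge at the transition state, and partner B has taken up 0.14 e of charge at the transition state. Among the frontier orbitals, the gap from the HOMO of partner A to the LUMO of partner B at B3LYP-D3(BJ)/def2-SVP, 3.7 eV, is smaller than the gap from the HOMO of partner B to the LUMO of partner A at B3LYP-D3(BJ)/def2-SVP, 5.4 eV.

What follows is electronic energy with zero-point energy at ωB97M-V/def2-TZVP on geometries from B3LYP-D3(BJ)/def2-SVP in the gas phase, with each barrier counted from the separated molecules, wherever nothing else is named. What does it cost to bend each partner into shape? The electronic distortion energy of partner A at B3LYP-D3(BJ)/def2-SVP in the gas phase, 10.2 kcal/mol, is larger than that of partner B, 7.3 kcal/mol. The bent partners then meet with an electronic interaction energy of -24.4 kcal/mol between the two distorted partners at the transition state at B3LYP-D3(BJ)/def2-SVP in the gas phase.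

How high is the barrier? The step has a -0.2 kcal/mol barrier in electronic energy with zero-point energy above the separated molecules at ωB97M-V/def2-TZVP//B3LYP-D3(BJ)/def2-SVP in the gas phase. The step also has a 3.9 kcal/mol barrier in electronic energy with zero-point energy above the complex of the two partners at ωB97M-V/def2-TZVP//B3LYP-D3(BJ)/def2-SVP in the gas phase. The minus sign means that the saddle point lies below the separated molecules, which first bind to a complex 4.1 kcal/mol below them.

Where does the step end? The ring product comes with a reaction energy of -33.0 kcal/mol in electronic energy with zero-point energy between the separate, relaxed molecules of the two sides at ωB97M-V/def2-TZVP//B3LYP-D3(BJ)/def2-SVP in the gas phase.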